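Which way round does this diazo compound add to this alkyne, and how high is the barrier each way?

That is a good question, and we can begin with the drawings alone. One molecule is `CC(=O)[C:3](C)=[N+:6]=[N-:8]`. Its C3 carries a methyl group, an acetyl group and no hydrogen, and it is joined by a double bond to N6, which in turn is joined to the end atom N8. The other molecule is `c1cc([C:9]#[CH:4])ccn1`. Its triple bond runs between C9, which carries the pyridine ring, and C4, which carries a hydrogen. The diazo unit offers two ends, C3 and N8, and the triple bond offers two ends, C4 and C9. That allows two pairings.

Written out, the substituted carbon at nitrogen path is `CC(=O)[C:3](C)=[N+:6]=[N-:8].c1cc([C:9]#[CH:4])ccn1>>CC(=O)[C@:3]1(C)[N:6]=[N:8][C:9](c2ccncc2)=[CH:4]1`. In it C3-C4 forms and N8-C9 forms, and the product is `CC(=O)[C@@:3]1(C)[CH:4]=[C:9](c2ccncc2)[N:8]=[N:6]1`. In the substituted carbon at carbon path, C3-C9 forms and N8-C4 forms, and the product is `CC(=O)[C@@:3]1(C)[N:6]=[N:8][CH:4]=[C:9]1c1ccncc1`. Each product holds a ring of five atoms. On both paths C3-N6 drops to a single bond, C4-C9 drops from a triple to a double bond, and the acetyl and methyl groups stay on C3. Now compare the two rings. In the product of the nitrogen path, the carbon with the pyridine ring is bonded to N8, and C4 stands between it and C3. In the product of the carbon path, that carbon is bonded directly to C3, and C4 is bonded to N8.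

That leaves these questions open. How far has each new bond come at each transition state? How high is each barrier? Where do the two transition states differ?

At each transition state the reacting atoms form a ring of five atoms, and the carbonyl group on C3 stands s-trans on both paths. To follow the new bonds we need a measure of their progress: bond orders are Wiberg bond orders in the IAO basis, at B3LYP-D3(BJ)/def2-SVP. Begin with the pairing that joins N8 to C9. C3-C4 stands at 35% of its change in bond order at the transition state of the substituted carbon at nitrogen path, and N8-C9 stands at 21% of its change in bond order. On average the two forming bonds stand at 28% of their change in bond order. Now take the pairing that joins N8 to C4. C3-C9 stands at 25% of its change in bond order at the transition state of the substituted carbon at carbon path, and N8-C4 stands at 32% of its change in bond order. On average the two forming bonds stand at 29% of their change in bond order.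

Now the heights. Barriers are counted from the separated molecules; unless something else is named they are given in electronic energy, in the gas phase, at ωB97M-V/def2-TZVP//B3LYP-D3(BJ)/def2-SVP. In the calculation, the barrier in electronic energy above the separated molecules at ωB97M-V/def2-TZVP//B3LYP-D3(BJ)/def2-SVP in the gas phase on the substituted carbon at nitrogen path, 15.5 kcal/mol, and that on the substituted carbon at carbon path, 16.3 kcal/mol, are about the same. How wide is the gap? The barrier in electronic energy above the separated molecules at ωB97M-V/def2-TZVP//B3LYP-D3(BJ)/def2-SVP in the gas phase of the substituted carbon at carbon path and that of the substituted carbon at nitrogen path lie 0.8 kcal/mol apart, which counts as about the same. And the verdict on the two pairings? The substituted carbon at nitrogen path and the substituted carbon at carbon path lie too close to name a winner.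

The products come next: the reaction energy in electronic energy between the separate, relaxed molecules of the two sides at ωB97M-V/def2-TZVP//B3LYP-D3(BJ)/def2-SVP in the gas phase on the substituted carbon at nitrogen path, -50.7 kcal/mol, and that on the substituted carbon at carbon path, -49.9 kcal/mol, are about the same.

What about the transition states themselves? Is each one close to the reactants or close to the products? The transition state is early in both paths. Set side by side, how far have the forming bonds come? The mean share of their change in bond order that the two forming bonds have made at the transition state of the substituted carbon at nitrogen path, 28%, and that at the transition state of the substituted carbon at carbon path, 29%, are about the same. And how evenly do the two forming bonds share that progress? In the optimised structures, the synchronicity at the transition state of the substituted carbon at nitrogen path, 0.74, is smaller than that at the transition state of the substituted carbon at carbon path, 0.87.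

Last, the two barriers from the method behind the geometries: the barrier in electronic energy above the separated molecules at B3LYP-D3(BJ)/def2-SVP in the gas phase on the substituted carbon at nitrogen path, 12.2 kcal/mol, and that on the substituted carbon at carbon path, 12.0 kcal/mol, are about the same.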